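Which bonds have to be made and broken in `C[C:2](/[CH:6]=[CH:1]/Oc1ccccc1)=[N+:5]=[N-:9]>>C[C:2]1=[CH:6][C@@H:1](Oc2ccccc2)[N:9]=[N:5]1`? Read the two sides atom by atom. One bond forms: C1-N9, between the end of the diazo unit and the vinyl carbon that carries the phenoxy group. No bond breaks as drawn. What else changes in the drawing? C1-C6 drops to a single bond, C2-N5 drops to a single bond, and C6-C2 rises to a double bond. On the left, N5 carries a formal positive charge and N9 a formal negative one; on the right, both charges are gone. The methyl group stays on C2 and the phenoxy group stays on C1. The open chain has become a five-membered ring of C2, C6, C1, N9 and N5. The step drawn here, read from left to right, is a 1,5-electrocyclisation of a vinyldiazo compound to a 3H-pyrazole.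

So what is open? How high is the barrier to this ring closure? How far does that number differ from one level of theory to another? And what about the reaction energy?

Where do the structures come from? The saddle point and the minima on both sides were optimised at B3LYP-D3(BJ)/def2-SVP, and every other level you meet today is a single point on those geometries. The level is B3LYP-D3(BJ)/def2-SVP in the gas phase, the energies are given in electronic energy and a barrier is counted from the reactant at its lowest located minimum, unless something else is named. What does the step cost at the level of the geometry? The calculation gives a barrier of 24.3 kcal/mol at B3LYP-D3(BJ)/def2-SVP in the gas phase, in electronic energy, above the reactant at its lowest located minimum.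

Now keep the geometries and change the energy. Remove the dispersion term, and on those geometries you get a barrier of 26.1 kcal/mol at B3LYP/def2-SVP//B3LYP-D3(BJ)/def2-SVP in the gas phase, in electronic energy, above the reactant at its lowest located minimum. Three further levels share another basis set. The first of them puts the step at a barrier of 28.3 kcal/mol at M06-2X/def2-TZVP//B3LYP-D3(BJ)/def2-SVP in the gas phase, in electronic energy, above the reactant at its lowest located minimum. The second has a barrier of 24.4 kcal/mol at PBE0-D3(BJ)/def2-TZVP//B3LYP-D3(BJ)/def2-SVP in the gas phase, in electronic energy, above the reactant at its lowest located minimum. And the third? Here you find a barrier of 26.1 kcal/mol at ωB97X-D/def2-TZVP//B3LYP-D3(BJ)/def2-SVP in the gas phase, in electronic energy, above the reactant at its lowest located minimum.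

Now the product side. What does closing the ring come to in energy? Start again from the level of the geometry, where the calculation has a -2.7 kcal/mol reaction energy at B3LYP-D3(BJ)/def2-SVP in the gas phase, in electronic energy, between the reactant and the product, each at its lowest located minimum. Remove the dispersion term and you get a -1.9 kcal/mol reaction energy at B3LYP/def2-SVP//B3LYP-D3(BJ)/def2-SVP in the gas phase, in electronic energy, between the reactant and the product, each at its lowest located minimum. On the same geometries, the next level brings a -7.7 kcal/mol reaction energy at M06-2X/def2-TZVP//B3LYP-D3(BJ)/def2-SVP in the gas phase, in electronic energy, between the reactant and the product, each at its lowest located minimum. After it stands a -8.2 kcal/mol reaction energy at PBE0-D3(BJ)/def2-TZVP//B3LYP-D3(BJ)/def2-SVP in the gas phase, in electronic energy, between the reactant and the product, each at its lowest located minimum. The third of these levels ends on a -8.8 kcal/mol reaction energy at ωB97X-D/def2-TZVP//B3LYP-D3(BJ)/def2-SVP in the gas phase, in electronic energy, between the reactant and the product, each at its lowest located minimum.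

How far does each barrier stand from the one at the level of the geometry? Take the levels in the order you just heard. For the dispersion term, at B3LYP-D3(BJ)/def2-SVP, in electronic energy, the D3(BJ) dispersion term lowers the barrier, counted from the reactant at its lowest located minimum, by 1.8 kcal/mol. Turn to the first level with the other basis set, and set against B3LYP-D3(BJ)/def2-SVP, M06-2X/def2-TZVP//B3LYP-D3(BJ)/def2-SVP raises the barrier, counted from the reactant at its lowest located minimum, by 4.0 kcal/mol; both barriers are in electronic energy in the gas phase. For the second of the three, set against B3LYP-D3(BJ)/def2-SVP, PBE0-D3(BJ)/def2-TZVP//B3LYP-D3(BJ)/def2-SVP moves the barrier, counted from the reactant at its lowest located minimum, by 0.1 kcal/mol: the two values count as about the same; both barriers are in electronic energy in the gas phase. For the third, set against B3LYP-D3(BJ)/def2-SVP, ωB97X-D/def2-TZVP//B3LYP-D3(BJ)/def2-SVP raises the barrier, counted from the reactant at its lowest located minimum, by 1.8 kcal/mol; both barriers are in electronic energy in the gas phase.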